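`CC(C)[C:1]1=[C:3](Cl)[C:10](=[O:8])[C:2](=[O:7])[O:5]1>>CC(C)[C:1]([C:3](Cl)=[C:10]=[O:8])=[O:5].[C-:2]#[O+:7]`

`F[C:1]1=[C:3](Cl)[C:10](=[O:8])[C:2](=[O:7])[O:5]1>>[O+:7]#[C-:2].F[C:1](=[O:5])[C:3](Cl)=[C:10]=[O:8]`

Read from left to right, both reactions drawn here are of one class: each is a loss of carbon monoxide from a furan-2,3-dione to an alpha-oxoketene.

The one change between the two structures is the group on C1: an isopropyl group in the isopropyl member, a fluorine atom in the fluoro member. Everything else in the drawings is shared, and these notes cover both members from here on. Each reactant is a five-membered ring holding one oxygen. Going round it: O5, C1, C3, C10, C2, and back to O5. C1 and C3 share the ring's carbon-carbon double bond, and C3 carries a chlorine. C10 carries the ketone oxygen O8. C2 carries the carbonyl oxygen O7 and is bonded to O5 and C10. Two bonds break, O5-C2 and C2-C10, and C2 is an end of both. Nothing forms between atoms that were apart. In the remaining chain, O5-C1 rises to a double bond, C3-C1 drops to a single bond, and C10-C3 rises to a double bond; in the departing fragment, C2-O7 rises to a triple bond. The varied group sits on C1, which is an end of neither breaking bond; C1 is the neighbour of O5. Products: carbon monoxide from C2 and O7, plus the open alpha-oxoketene, with C1 as a carbonyl carbon still carrying its group, bonded to C3, and C10 with O8 as the ketene end.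

The geometries come from the gas phase for both media; for either member a barrier is the height above the reactant at its lowest located minimum; no lower barrier is named where the two lie within 1.0 kcal/mol; electronic energy and the level B3LYP-D3(BJ)/def2-SVP apply to every barrier here.

In the gas phase the barrier is 30.7 kcal/mol for the isopropyl member and 17.0 kcal/mol for the fluoro member, a gap of 13.7 kcal/mol with the fluoro member as the lower.

For the isopropyl member the barrier in a conductor-like polarizable continuum model of toluene is 32.6 kcal/mol, for the fluoro member it is 17.7 kcal/mol; the gap is 14.9 kcal/mol, and the lower barrier is the fluoro member's.

Set against the gas phase, the conductor-like model of toluene moves the isopropyl member's barrier by +1.9 kcal/mol and the fluoro member's by +0.7 kcal/mol; the gap between the two, counted as the fluoro member's barrier less the isopropyl member's, changes from -13.7 kcal/mol to -14.9 kcal/mol, by 1.2 kcal/mol.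

Across 365 counted pairs of 258 reactions in this class, a gap moves by 0.2 kcal/mol in the median where a barrier moves by 1.6 kcal/mol (sizes alone), and by 0.5 kcal/mol or less in eight pairs of ten; among the 208 pairs with a called gap in the gas phase the order is the same in the conductor-like model of toluene for 197, the other way round for none and too close to call for 11; this pair is among those counted.

As for a further pair of this class, what the gap is in the gas phase serves as the estimate in the conductor-like model of toluene, and eight of ten stay within 0.5 kcal/mol of that; a barrier by itself moves by 1.6 kcal/mol in the median, at least twice as far as a gap (0.2 kcal/mol); these numbers are on the change of medium alone, not on how true the continuum model is.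

For this pair the gap's move is 1.2 kcal/mol: beyond the 0.5 kcal/mol that covers eight cases of ten; and the order stands: the lower barrier is the fluoro member's in the gas phase and in the conductor-like model of toluene.

How often such an estimate holds was counted on some computed cases of the class; for further cases it may hold less often.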